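The isopropyl member: `CC(C)[C:1]1=[C:8](C)[CH2:5]N(C)[CH2:4]1>>CC(C)[c:1]1[c:8](C)[cH:5]n(C)[cH:4]1.[H][H]`. The 4-nitrophenyl member: `CN1[CH2:4][C:1](c2ccc([N+](=O)[O-])cc2)=[C:8](C)[CH2:5]1>>Cn1[cH:4][c:1](-c2ccc([N+](=O)[O-])cc2)[c:8](C)[cH:5]1.[H][H]`. As drawn, from left to right, either reaction is a loss of dihydrogen from a five-membered ring (a 1,4-elimination across the ring).

Both reactions start from the same kind of ring. Each reactant is a five-membered ring of one nitrogen and four carbons, with a methyl group on the nitrogen. Going round from the nitrogen, the ring atoms are C5, C8, C1 and C4, and C4 is bonded back to the nitrogen. C5 and C4 are the two methylene carbons flanking the nitrogen; C5 carries H5, C4 carries H4, and each keeps a second hydrogen. C1 and C8 share the ring double bond, and C8 bears a methyl group. In both the isopropyl member and the 4-nitrophenyl member, one bond forms, H4-H5, and two bonds break, H4-C4 and C5-H5. Within the ring, C1-C8 drops to a single bond, while C4-C1 and C8-C5 each rise to a double bond. The one group that is changed stands on C1: an isopropyl group in the isopropyl member, and in the 4-nitrophenyl member a phenyl ring attached through the carbon opposite its nitro group. C1 is directly bonded to C4, which gives up H4, and C8 stands between C1 and C5, which gives up H5. The products are dihydrogen and a pyrrole that retains the methyl group on nitrogen, the methyl group on C8 and the changed group on C1.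

One set of geometries, from B3LYP-D3(BJ)/def2-SVP, serves both levels; the zero of both barriers is the reactant at its lowest located minimum; the kind of energy and the medium stay the same throughout: electronic energy, in the gas phase; at 1.0 kcal/mol or less a gap counts as too close to call. For the isopropyl member the barrier at M06-2X/def2-TZVP is 49.8 kcal/mol, for the 4-nitrophenyl member it is 48.7 kcal/mol; between the two lies a gap of 1.1 kcal/mol, the 4-nitrophenyl member being the lower. At ωB97M-V/def2-TZVP, the isopropyl member has a barrier of 48.9 kcal/mol and the 4-nitrophenyl member one of 47.9 kcal/mol, a gap of 1.0 kcal/mol: too close to call. The change from M06-2X/def2-TZVP to ωB97M-V/def2-TZVP moves the isopropyl member's barrier by -0.9 kcal/mol and the 4-nitrophenyl member's by -0.8 kcal/mol; the gap, the 4-nitrophenyl member's barrier less the isopropyl member's, goes from -1.1 kcal/mol to -1.0 kcal/mol: a move of 0.1 kcal/mol. Over 213 counted pairs, made of 178 reactions of this class, the sizes of the moves have these medians: 1.1 kcal/mol for a barrier, 0.1 kcal/mol for a gap; for eight of ten gaps the move is 0.2 kcal/mol or less; counted over the 75 pairs whose gap is called at M06-2X/def2-TZVP: the same order at ωB97M-V/def2-TZVP in 65, the other order in none, too close to call in 10; this pair is one of those counted. If a further pair of this class is in question, the gap at M06-2X/def2-TZVP stands for the gap at ωB97M-V/def2-TZVP, give or take 0.2 kcal/mol in eight cases of ten; the barriers themselves move at least twice as far: 1.1 kcal/mol in the median against 0.1 kcal/mol; what is counted is how the change of level carries through a pair, not the error of either level. Worked on this pair: a move of 0.1 kcal/mol, within the 0.2 kcal/mol that eight of ten keep; the order of the two is called at M06-2X/def2-TZVP and too close to call at ωB97M-V/def2-TZVP.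

How often such an estimate holds was counted on some computed cases of the class; for further cases it may hold less often.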